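Read the drawing before anything else: `[CH:6]#[N+:5][CH2-:3].N#CC1=CC(=O)[CH:1]=[CH:8]C1=O>>N#CC1=CC(=O)[C@H:1]2[CH2:3][N:5]=[CH:6][C@H:8]2C1=O`. Two molecules take part, and partner A is `[CH:6]#[N+:5][CH2-:3]`, which bears C3, N5 and C6, and partner B is `N#CC1=CC(=O)[CH:1]=[CH:8]C1=O`, which bears C1 and C8. On partner A, C3 is a methylene end with a formal negative charge. It is bonded to N5, which has a formal positive charge and is triply bonded to C6, a carbon with one hydrogen. On partner B, C1 and C8 are the two carbons of a ring double bond, and each of them is bonded to a carbonyl carbon. The carbonyl carbon beside C8 is bonded in turn to the ring carbon that bears the cyano group. The carbonyl carbon beside C1 leads to the other double bond of the ring. Two bonds form, C6-C8 and C3-C1, closing a new ring through C1, C3, N5, C6 and C8. C8-C1 drops to a single bond, and N5-C6 drops from a triple to a double bond.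

As drawn, from left to right, this step is a 1,3-dipolar cycloaddition of a nitrile ylide to an alkene.

The drawing leaves two things open: how the two new bonds compare at the saddle point, and how high that point lies. The forecaster expected electrons to run from partner A into the empty orbital of the double bond of partner B. It judged that this pairing would be very favourable, and it expected a saddle point above the separated molecules. The forecaster reasoned that the flow from C3 would bring C3-C1 further along than C6-C8 at the transition state. It thought that C6 would close onto C8 only later on the path, and it expected a long C6-C8 distance beside a short C3-C1 distance. The forecaster argued that the carbonyl groups and the cyano group would accept the charge and drive this difference.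

How long are the two forming bonds at the saddle point? The optimised structure has lengths of 2.36 Å for C6-C8 and 2.56 Å for C3-C1 at the transition state. The other end of the path has a C6-C8 distance of 1.53 Å at the product end of the path and a C3-C1 distance of 1.57 Å. The blind forecast of 2.60 Å for C6-C8 at the transition state is 0.24 Å longer than the calculated value. For C3-C1, the forecast of 2.20 Å for C3-C1 is 0.36 Å shorter than the calculated value.

Can distances alone say how far each bond has come? For that, bond orders are needed, and charges are IAO charges and bond orders are Wiberg bond orders in the IAO basis, at B3LYP-D3(BJ)/def2-SVP. In these terms, the bond order of C6-C8 at the transition state, 0.23, and that of C3-C1, 0.19, are about the same. C6-C8 has made 23% of its change in bond order at the transition state, and C3-C1 has made 20% of its change in bond order. The blind forecast that C3-C1 would be further along than C6-C8 at the transition state does not hold: at the transition state, C6-C8 and C3-C1 are about equally far along. The neighbouring bonds carry a C8-C1 bond order of 1.55 at the transition state and an N5-C3 bond order of 1.48. Where, then, does the saddle point lie on the path? On average the two forming bonds stand at 22% of their change in bond order, and the saddle point is early.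

How high is it? Here the level is ωB97X-D/def2-TZVP//B3LYP-D3(BJ)/def2-SVP in the gas phase, energies are told in electronic energy with zero-point energy and a barrier is measured from the separated molecules, save where something else is named. The calculation arrives at a barrier that comes to -2.0 kcal/mol above the separated molecules, in electronic energy with zero-point energy at ωB97X-D/def2-TZVP//B3LYP-D3(BJ)/def2-SVP in the gas phase. The same saddle point corresponds to a barrier that comes to 4.6 kcal/mol above the complex of the two partners, in electronic energy with zero-point energy at ωB97X-D/def2-TZVP//B3LYP-D3(BJ)/def2-SVP in the gas phase.

Counted from the separated molecules this barrier is negative: the two first bind to a complex 6.6 kcal/mol below them, and the saddle point still lies below where they started.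

The blind forecast of 5.0 kcal/mol for the barrier in electronic energy with zero-point energy above the separated molecules at ωB97X-D/def2-TZVP//B3LYP-D3(BJ)/def2-SVP in the gas phase lies 7.0 kcal/mol over the calculated value.

What does it cost to bend each partner into shape? The electronic distortion energy of partner A at B3LYP-D3(BJ)/def2-SVP in the gas phase, 9.3 kcal/mol, is larger than that of partner B, 3.3 kcal/mol. The bent partners then meet with an electronic interaction energy of -20.2 kcal/mol between the two distorted partners at the transition state at B3LYP-D3(BJ)/def2-SVP in the gas phase.

Where does the step end? The path closes with a reaction energy of -64.5 kcal/mol between the separate, relaxed molecules of the two sides, in electronic energy with zero-point energy at ωB97X-D/def2-TZVP//B3LYP-D3(BJ)/def2-SVP in the gas phase.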